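Notes to self on the ethyl amide fragmentation, forecast against calculation.

On seeing `[CH3:2][CH2:6][NH:1][C:3](C)=[O:8]` go to `[CH2:2]=[CH2:6]` and `[H]/[N:1]=[C:3](\C)[OH:8]`, the forecaster thought of a ring-shaped hydrogen transfer with loss of the ethyl group as the alkene. The forecaster pictured H2, C2, C6, N1, C3 and O8 closing up into one cycle. The labelled version, so I can keep track of atoms later, is `C[C:3](=[O:8])[NH:1][CH2:6][CH3:2]>>[CH2:2]=[CH2:6].[H]/[N:1]=[C:3](\C)[OH:8]`.

What the drawing itself says: H2 sits on the terminal carbon C2 of the ethyl group, C6 is the methylene carbon bonded to N1, and N1 is bonded to the carbonyl carbon C3, which carries O8 and a methyl group. O8-H2 forms. C2-H2 breaks, and C6-N1 breaks. C2-C6 rises to a double bond, N1-C3 rises to a double bond, and C3-O8 drops to a single bond. The fragment that keeps nitrogen is drawn with a hydroxyl group on C3 and a carbon-nitrogen double bond.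

Now the reasoning toward the barrier. The forecaster reasoned that an amide nitrogen should be a poor leaving group, because its lone pair was thought to be tied up with the carbonyl group already. It reasoned that the nitrogen-containing product should be less stable than the amide it comes from. The forecaster argued that the hydrogen to be moved sits on an unactivated primary carbon, which should give no help. From all this the forecaster expected a high barrier.

On the look of the saddle point, the forecaster inferred from the energy cost of the reaction that the transition state should be late. It expected the carbon-nitrogen bond to be strongly stretched from its normal length. The hydrogen was expected to be close to oxygen already, with the new bond leaning toward its product length.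

Over to the computed structure. The reacting atoms form a ring of six atoms at the transition state, and the path has a single stage. I start with the bond to nitrogen. The optimised reactant has C6-N1 measuring 1.45 Å at the reactant end of the path, and the saddle point has C6-N1 measuring 1.97 Å at the transition state. On that distance, the forecast of 2.10 Å for C6-N1 was 0.13 Å too long, which counts as a hit.

Next the hydrogen in flight. On the carbon side the calculation finds C2-H2 measuring 1.10 Å at the reactant end of the path and then C2-H2 measuring 1.48 Å at the transition state. On the oxygen side there is O8-H2 measuring 1.15 Å, to be set against O8-H2 measuring 0.98 Å at the product end of the path. The blind forecast of 1.25 Å for O8-H2 at the transition state was 0.10 Å too long, which counts as a hit.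

The motion at the saddle point is worth a line as well. The structure has a single imaginary frequency of 1148i cm-1. Within that mode, C2-H2 makes up 54% of the stretching of the three forming and breaking bonds in the imaginary mode, O8-H2 makes up 44% of the stretching of the three forming and breaking bonds in the imaginary mode, and C6-N1 makes up 3% of the stretching of the three forming and breaking bonds in the imaginary mode.

How far have the bonds come? A convention for my later self: charges are IAO charges and bond orders are Wiberg bond orders in the IAO basis, at B3LYP-D3(BJ)/def2-SVP. For the hydrogen transfer, C2-H2 has covered 66% of the way to its product bond order at the transition state and O8-H2 has covered 63% of the way to its product bond order; the calculation's own statement is that C2-H2 and O8-H2 are about equally far along at the transition state. For the bond to nitrogen, C6-N1 has covered 54% of the way to its product bond order at the transition state. Across the set, the three forming and breaking bonds have made 61% of their change in bond order on average. The three bonds that only change order show up as C2-C6 with a bond order of 1.41, N1-C3 with a bond order of 1.57 and C3-O8 with a bond order of 1.31. Regarding the position of the saddle point along the path, the blind forecast that the transition state would be late holds: the saddle point is late.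

A quick look at the charges on the moving hydrogen and its carbon. The hydrogen goes from H2 with a charge of 0.14 e at the reactant end of the path to H2 with a charge of 0.29 e at the transition state. Its carbon goes from C2 with a charge of -0.39 e at the reactant end of the path to C2 with a charge of -0.50 e at the transition state.

Finally the energies. Convention again: barriers are counted from the minimum at the reactant end of the path; unless something else is named they are given in electronic energy, in the gas phase, at ωB97M-V/def2-TZVP//B3LYP-D3(BJ)/def2-SVP. The two ends of the path are separated by a reaction energy in electronic energy between the minima at the two ends of the path at ωB97M-V/def2-TZVP//B3LYP-D3(BJ)/def2-SVP in the gas phase that comes to 30.4 kcal/mol. The climb to the saddle point comes out as a 63.0 kcal/mol barrier in electronic energy above the minimum at the reactant end of the path at ωB97M-V/def2-TZVP//B3LYP-D3(BJ)/def2-SVP in the gas phase. As for that height, the blind forecast of 68.0 kcal/mol for the barrier in electronic energy above the minimum at the reactant end of the path at ωB97M-V/def2-TZVP//B3LYP-D3(BJ)/def2-SVP in the gas phase was 5.0 kcal/mol too high.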